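Student: If a paper quotes a barrier for this loss of carbon monoxide, how far does the number depend on the level named beside it?

Tutor: Let us look at the bonds before any energy. In `O=[C:3]1[C:5](=[O:8])[CH2:4][CH:6]=[CH:9]1` the carbonyl carbon C5 is held in a five-membered ring by two single bonds. C5-C4 breaks, and C5-C3 breaks as well. That sets C5 free with its oxygen O8, and the drawn product `[O+:8]#[C-:5]` shows O8-C5 going from a double bond to a triple bond. What remains of the ring is an open chain, `O=[C:3]=[CH:9][CH:6]=[CH2:4]`. Follow it atom by atom. C4 was a methylene group joined by a single bond to C6, and C4-C6 rises to a double bond. The ring alkene C6-C9 drops to a single bond. C9-C3 rises to a double bond, so C3 ends with a double bond on each side, one to C9 and one to the oxygen it already carried. The whole change reads `O=[C:3]1[C:5](=[O:8])[CH2:4][CH:6]=[CH:9]1>>O=[C:3]=[CH:9][CH:6]=[CH2:4].[O+:8]#[C-:5]`.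

At the saddle point, five of the six labelled atoms form a ring, and O8-C5, a bond that also changes, lies outside that ring.

Now to your question, which needs a convention. Throughout, the level is B3LYP-D3(BJ)/def2-SVP in the gas phase and the energies are given in electronic energy, unless something else is named; a barrier is counted from the minimum at the reactant end of the path. The saddle point and the minima on both sides of it were optimised at that level, and the other three levels are single points on those same structures. So two things are open. What does the step to each of the other levels do to the barrier? And how high is the barrier at each of them?

Take the shifts one level at a time, beginning with the level whose name differs only by the dispersion term. Here going from B3LYP-D3(BJ)/def2-SVP to B3LYP/def2-SVP//B3LYP-D3(BJ)/def2-SVP, in electronic energy in the gas phase, moves the barrier, counted from the minimum at the reactant end of the path, by 0.0 kcal/mol, which counts as about the same. Next comes a level with another functional and another basis set, and going from B3LYP-D3(BJ)/def2-SVP to M06-2X/def2-TZVP//B3LYP-D3(BJ)/def2-SVP, in electronic energy in the gas phase, moves the barrier, counted from the minimum at the reactant end of the path, by 0.9 kcal/mol, which counts as about the same. For the third, going from B3LYP-D3(BJ)/def2-SVP to ωB97M-V/def2-TZVP//B3LYP-D3(BJ)/def2-SVP, in electronic energy in the gas phase, raises the barrier, counted from the minimum at the reactant end of the path, by 1.2 kcal/mol.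

With the shifts in hand, the barriers themselves can be set side by side in the same order of levels. For this one saddle point, the barrier in electronic energy above the minimum at the reactant end of the path in the gas phase, always with the saddle point and the minima on both sides as optimised at B3LYP-D3(BJ)/def2-SVP, comes to 41.4 kcal/mol at B3LYP-D3(BJ)/def2-SVP, 41.4 kcal/mol at B3LYP/def2-SVP, 40.5 kcal/mol at M06-2X/def2-TZVP and 42.6 kcal/mol at ωB97M-V/def2-TZVP.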